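The bonds at stake in this case are read from the atom labels of the reaction `C[CH:6]=[C:1]=O.CCC(C)=[C:9]=[O:7]>>CC/C(C)=[C:9]1/[C@@H:6](C)[C:1](=O)[O:7]1`. The step drawn here, read from left to right, is a [2+2] cycloaddition of two ketenes to a 4-alkylidene beta-lactone (the diketene type).

C6-C9 and C1-O7 are the two bonds to be made; neither exists in the separate molecules. Two bonds already present also change: C6-C1 drops to a single bond, and C9-O7 drops to a single bond.

The partner that supplies C6 and C1 is methylketene, `C[CH:6]=[C:1]=O`. Its C6 carries a methyl group and one hydrogen and is doubly bonded to C1, the central ketene carbon, which also holds a doubly bonded oxygen without a label. The partner that supplies C9 and O7 is ethylmethylketene, `CCC(C)=[C:9]=[O:7]`. Here C9 is the central ketene carbon. It is doubly bonded on one side to O7 and on the other to an unlabelled carbon that carries an ethyl group and a methyl group.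

The two molecules are therefore joined at different positions: the substituted end of methylketene meets the central carbon of ethylmethylketene, and the central carbon of methylketene meets the oxygen of ethylmethylketene.

New in the product, `CC/C(C)=[C:9]1/[C@@H:6](C)[C:1](=O)[O:7]1`, is a four-membered ring made of C6, C9, O7 and C1. C1 now bears the ring oxygen O7 and keeps its doubly bonded oxygen, which makes the lactone group. C9 now bears O7 and C6 and keeps its double bond to the carbon with the ethyl and methyl groups. The drawn configuration of that double bond places the ethyl group on the side of O7 and the methyl group on the side of C6. C6 now bears C9, its methyl group and its hydrogen, and the drawing specifies its configuration.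

B3LYP-D3(BJ)/def2-SVP, gas phase, for energies, geometries and harmonic frequencies alike; in this class two molecules meet at the saddle point, and both barriers count from the separated molecules. Added here is the change in zero-point energy, the energy that a molecule's vibrations keep even at absolute zero. This reaction's barrier: 17.2 kcal/mol in electronic energy, 18.8 kcal/mol with zero-point energy; the correction is +1.6 kcal/mol. Over 272 counted reactions of the class: a median of +1.3 kcal/mol, +0.8 kcal/mol to +1.9 kcal/mol for four in five. A margin of 0.6 kcal/mol around the electronic barrier plus 1.3 kcal/mol took in at least four in five of these reactions: keep it for a further reaction. 17.2 kcal/mol plus 1.3 kcal/mol makes 18.5 kcal/mol; computed: 18.8 kcal/mol; the gap, 0.3 kcal/mol, lies inside the margin.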